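Student: In this step, what sits on the reacting atoms, which bonds are made, and what margin should I keep for a further step of the same class?

Tutor: Take the groups on the reacting atoms straight from the drawing: `CC(=O)[C:5]#[N+:2][O-:8].C[C:9](C(F)(F)F)=[O:4]>>CC(=O)[C:5]1=[N:2][O:8][C@@:9](C)(C(F)(F)F)[O:4]1`. The step drawn here, read from left to right, is a 1,3-dipolar cycloaddition of a nitrile oxide to a carbonyl group. The left side holds two molecules. The nitrile oxide `CC(=O)[C:5]#[N+:2][O-:8]` carries an acetyl group on C5. C5 is triple-bonded to N2, which bears a formal plus charge and is joined to O8, which bears a formal minus charge. The ketone `C[C:9](=[O:4])C(F)(F)F` has a methyl group and a trifluoromethyl group on C9, and C9 is double-bonded to O4. The right side holds one molecule, `CC(=O)[C:5]1=[N:2][O:8][C@@:9](C)(C(F)(F)F)[O:4]1`, a neutral five-membered ring of C5, N2, O8, C9 and O4. Two bonds are new: C5-O4 forms, and O8-C9 forms. No bond is gone outright. C5-N2, drawn triple on the left, drops to a double bond, and O4-C9 drops to a single bond. The formal charges on N2 and O8 are gone. C9 now holds four different groups, namely methyl, trifluoromethyl, O4 and O8, and the drawing gives it one definite configuration.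

One set of geometries, optimised at B3LYP-D3(BJ)/def2-SVP, serves both levels; each reaction energy is taken between the separate, relaxed molecules of the two sides; electronic energies in the gas phase are used throughout. This step's reaction energy reads -35.0 kcal/mol at B3LYP-D3(BJ)/def2-SVP and -42.9 kcal/mol at ωB97M-V/def2-TZVP: a shift of -7.9 kcal/mol. Among the 73 steps counted for this class, the median shift is -7.9 kcal/mol, with eight of ten between -9.0 kcal/mol and -6.8 kcal/mol; among those counted, this step lies inside that span. On a further step of the class, the estimate of the reaction energy at ωB97M-V/def2-TZVP is the value at B3LYP-D3(BJ)/def2-SVP less 7.9 kcal/mol, with a margin of 1.1 kcal/mol (how far the span above reaches from its median); what the margin covers is the shift's spread among the counted steps, not the error of either level. Worked on this step, -35.0 kcal/mol less 7.9 kcal/mol makes -42.9 kcal/mol: the value at ωB97M-V/def2-TZVP, to the tenth.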